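In `C[N:2]([CH3:5])[NH:4][C:9](N)=O` the nitrogen N2 carries two methyl groups and is joined to N4. N4 bears one hydrogen and the carbonyl carbon C9, and C9 in turn holds an oxygen and an amino group. One of the methyl carbons is C5, and one of its hydrogens is H5.

Which bonds must change to reach `[H]/[N:4]=[N+:2](/[CH2-:5])C` and `N[CH:9]=O`? C5-H5 breaks, C9-H5 forms, and N4-C9 breaks. The atoms H5, C5, N2, N4 and C9 make up a ring of five atoms in the transition state. In the drawn products C5 has a formal negative charge next to a positively charged N2, and H5 sits on the carbonyl carbon of the second fragment.

What would one expect from these structures alone? The forecaster reasoned that the charged fragment would be costly to make, so that the step should run strongly uphill. It reasoned that such a step should have a transition state close to the products. The forecaster thought that the bond from N4 to the carbonyl carbon would resist cleavage until the hydrogen transfer had developed charge on the carbonyl unit. The hydrogen motion was therefore expected to come first and the scission second, within one passage that should hold no intermediate. The forecaster judged that the five-membered geometry would align poorly for the moving hydrogen, and it expected the cost of the products to add to the barrier.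

Two conventions are needed for the walk along the path. For the energies, the level is B3LYP-D3(BJ)/def2-SVP in the gas phase and the energies are given in electronic energy, unless something else is named; a barrier is counted from the minimum at the reactant end of the path. For the bonds, bond orders are Wiberg bond orders in the IAO basis.

Where do the three bonds stand near the reactant end of the stretch? The calculation gives a point there: at 2% of the stretch of the path in which the bonds change the electronic energy at B3LYP-D3(BJ)/def2-SVP in the gas phase is 21.1 kcal/mol above the minimum at the reactant end of the path, with C9-H5 at 2.53 Å (bond order 0.01), C5-H5 at 1.11 Å (0.94), N4-C9 at 1.47 Å (0.95).

The next thing to look at is H5 between its two carbons, and the distance from N4 to C9, at the top of the path. The calculation finds that at 62% of that stretch the energy is 72.1 kcal/mol, with C9-H5 at 1.36 Å (bond order 0.50), C5-H5 at 1.46 Å (0.42), N4-C9 at 2.00 Å (0.43).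

Where does the transition state lie? According to the calculation, the transition state lies at 62% of the stretch of the path in which the bonds change. On its position: the blind forecast that the transition state would be late does not hold: judged by how far the bond changes have come, the transition state is central.

Do the bonds change one by one? The calculation locates each midpoint. For the bond to the carbonyl carbon, N4-C9 is half changed at 55% of the stretch of the path in which the bonds change. For the two bonds of the hydrogen, C9-H5 is half changed at 61% of that stretch, and C5-H5 is half changed at 61% of that stretch. On the sequence: the blind forecast that C9-H5 would change before N4-C9 along the path is one that the numbers lean against: they put N4-C9 ahead, though not by enough on every measure for a firm call.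

How is the path shaped as a whole? On this point, the forecast that the path would run in one stage holds: the path has a single stage.

How high is the climb? The calculation gives a barrier of 72.1 kcal/mol in electronic energy above the minimum at the reactant end of the path at B3LYP-D3(BJ)/def2-SVP in the gas phase. With the second functional on the same geometries it gives a barrier of 76.0 kcal/mol in electronic energy above the minimum at the reactant end of the path at ωB97M-V/def2-TZVP//B3LYP-D3(BJ)/def2-SVP in the gas phase. On the height: the blind forecast of 50.0 kcal/mol for the barrier in electronic energy above the minimum at the reactant end of the path at B3LYP-D3(BJ)/def2-SVP in the gas phase came out 22.1 kcal/mol too low.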